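`O=[S@@:9](c1ncco1)[O:6][CH2:1][CH:5]=[CH2:3]`

Sulfur S9 bears an oxo oxygen, an oxazole ring joined through the carbon between its nitrogen and its oxygen, and the oxygen O6, which links it to an allyl chain: `O=[S@@:9](c1ncco1)[O:6][CH2:1][CH:5]=[CH2:3]>>O=[S:9](c1ncco1)([CH2:3][CH:5]=[CH2:1])=[O:6]`. The step drawn here, read from left to right, is a [2,3] rearrangement of an allyl sulfinate to an allyl sulfone. In the reactant the chain runs from O6 to the methylene carbon C1, then to the methine carbon C5, and ends at the terminal methylene carbon C3, which is double-bonded to C5. S9 is drawn as a stereocentre, with its configuration specified. The bond C3-S9 forms between the sulfur and the terminal alkene carbon, and C1-O6 breaks at the other end of the chain. C3-C5 drops to a single bond, C5-C1 rises to a double bond, and O6-S9 rises to a double bond. At the saddle point the reacting atoms S9, O6, C1, C5 and C3 form a ring of five atoms. In the product `[CH2:1]=[CH:5][CH2:3][S:9](=O)(=[O:6])c1ncco1`, S9 bears two oxo oxygens and carries no stereodescriptor, C3 is a methylene carbon on sulfur, and C1 is the terminal carbon of the new alkene. The geometries come from B3LYP-D3(BJ)/def2-SVP; the barriers, electronic energies in the gas phase, count from the reactant at its lowest located minimum. 37.3 kcal/mol at B3LYP/def2-SVP, 38.2 kcal/mol at B3LYP-D3(BJ)/def2-SVP: this step's barrier moves by +0.9 kcal/mol between the two. In its class 98 steps are computed alike, median move -1.2 kcal/mol; between -2.2 kcal/mol and +0.3 kcal/mol fall eight of ten moves: this step lies over the upper end of that span. Here the allowance outweighs the class's median move, -1.2 kcal/mol; take what B3LYP/def2-SVP gives for the barrier of a next step computed alike, add the class's median, and the result estimates the B3LYP-D3(BJ)/def2-SVP barrier within an allowance of 1.5 kcal/mol: for eight of ten or more of the counted steps the allowance was enough. If nothing is added, this step's barrier at B3LYP/def2-SVP is 0.9 kcal/mol off the one at B3LYP-D3(BJ)/def2-SVP; after the median is added the sum, 36.1 kcal/mol, stands 2.1 kcal/mol away, outside the allowance; for this one step adding the median widens the miss. The 98 steps counted include this step.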